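`C[CH2:4][OH:9].C1COC(C[CH:5]=[O:1])O1>>C[CH:4]=[O:9].C1COC(C[CH2:5][OH:1])O1`

`C[CH2:4][OH:9].COC(C[CH:5]=[O:1])OC>>C[CH:4]=[O:9].COC(C[CH2:5][OH:1])OC`

As drawn, from left to right, either reaction is an uncatalysed transfer of two hydrogens from an alcohol to a carbonyl group.

The single change between the two structures is one group on the aldehyde chain. The 1,3-dioxolan-2-yl member carries a ring of five atoms, three carbons and two oxygens. The dimethoxymethyl member carries an open-chain group instead: one carbon bearing two separate methoxy groups. The alcohol in both reactions is ethanol, with H9 on O9 and H4 on C4. The partner in each is an aldehyde, with C5 doubly bonded to O1. In both reactions the H4-C4 and O9-H9 bonds break, while the H4-C5 and H9-O1 bonds form. C4-O9 rises to a double bond, and C5-O1 drops to a single bond. A methylene carbon links C5 to the changed group in each aldehyde. The group therefore stands on the carbon next to C5, one atom removed from the reacting centre, and none of its own atoms gains or loses a bond. The products of each reaction are acetaldehyde and an alcohol in which C5 bears the former H4 and O1 bears the former H9, with the ring or the two methoxy groups intact as drawn.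

The kind of energy and the level stay the same throughout: electronic energy, at B3LYP-D3(BJ)/def2-SVP; the energies in both media rest on the geometries optimised in the gas phase; for either member a barrier is the height above the separated molecules; no lower barrier is named where the two lie within 1.0 kcal/mol.

The barriers in the gas phase are 17.1 kcal/mol for the 1,3-dioxolan-2-yl member and 18.6 kcal/mol for the dimethoxymethyl member; the gap is 1.5 kcal/mol, and the lower barrier is the 1,3-dioxolan-2-yl member's.

The 1,3-dioxolan-2-yl member's barrier stands at 19.9 kcal/mol and the dimethoxymethyl member's at 20.3 kcal/mol in a conductor-like polarizable continuum model of acetonitrile; with 0.4 kcal/mol between the two, the barriers are too close to call.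

Set against the gas phase, the conductor-like model of acetonitrile moves the 1,3-dioxolan-2-yl member's barrier by +2.8 kcal/mol and the dimethoxymethyl member's by +1.7 kcal/mol; the dimethoxymethyl member's barrier less the 1,3-dioxolan-2-yl member's makes a gap of +1.5 kcal/mol before the change and of +0.4 kcal/mol after, a move of 1.1 kcal/mol.

With 250 pairs of 226 reactions of this class counted, the same change of medium moves a barrier by 2.4 kcal/mol in the median and a pair's gap by 0.4 kcal/mol, sizes without sign; eight of ten gaps move by 0.9 kcal/mol or less; counted over the 136 pairs whose gap is called in the gas phase: the same order in the conductor-like model of acetonitrile in 111, the other order in none, too close to call in 25; this pair is one of those counted.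

If a further pair of this class is in question, take the gap in the gas phase as the estimate of the gap in the conductor-like model of acetonitrile, usually to within 0.9 kcal/mol; a barrier by itself moves by 2.4 kcal/mol in the median, at least twice as far as a gap (0.4 kcal/mol); how true the continuum model is lies outside these numbers.

This pair's own move of the gap, 1.1 kcal/mol, lies beyond the 0.9 kcal/mol of eight in ten; the order of the two is called in the gas phase and too close to call in the conductor-like model of acetonitrile.

How often such an estimate holds was counted on some computed cases of the class; for further cases it may hold less often.

Outside that comparison, on the same geometries, the more reliable ωB97M-V/def2-TZVP gives gas-phase barriers of 26.4 kcal/mol for the 1,3-dioxolan-2-yl member and 27.1 kcal/mol for the dimethoxymethyl member.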